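What happens between these two molecules, and what should I allow for on the barrier of a step like it?

Let's read the groups at the reacting atoms straight off the drawing: `O=C1CC[N+:6](=[CH2:1])[N-:2]1.COC(=O)C[C:4]#[CH:3]>>COC(=O)C[C:4]1=[CH:3][N:2]2C(=O)CC[N:6]2[CH2:1]1`. The step drawn here, read from left to right, is a 1,3-dipolar cycloaddition of an azomethine imine to an alkyne.

In `[CH2:1]=[N+:6]1CCC(=O)[N-:2]1`, N2 and N6 are neighbours in a five-membered ring. N6 carries the positive charge and a double bond out to the methylene carbon C1. N2 carries the negative charge and is bonded to the ring carbonyl carbon. In `[CH:3]#[C:4]CC(=O)OC`, C3 is the terminal alkyne carbon and bears one hydrogen. C4 bears a methylene group, and that methylene carries the methyl ester group.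

Two bonds form: C1-C4 joins the methylene carbon to the inner alkyne carbon, and N2-C3 joins the negatively charged nitrogen to the terminal alkyne carbon. C1-N6 drops to a single bond, and the triple bond C4-C3 becomes a double bond. New in `COC(=O)C[C:4]1=[CH:3][N:2]2C(=O)CC[N:6]2[CH2:1]1` is a second five-membered ring, fused to the old ring at both nitrogens, which are now neutral. C1 is a ring methylene, and C3 bears N2 and its hydrogen.

Electronic energies in the gas phase, barriers from the separated molecules; both levels on geometries from B3LYP-D3(BJ)/def2-SVP. From B3LYP-D3(BJ)/def2-SVP to ωB97M-V/def2-TZVP this step's barrier goes from 2.7 kcal/mol to 7.4 kcal/mol: by +4.7 kcal/mol. Computed alike, 392 steps of its class show a median move of +5.2 kcal/mol; eight of ten are found in the span from +4.0 kcal/mol to +6.7 kcal/mol: this step lies inside that span. For a next step of this class computed alike, add the class's median to its barrier at B3LYP-D3(BJ)/def2-SVP and allow 1.5 kcal/mol either way for the barrier at ωB97M-V/def2-TZVP: in eight of ten cases or more a counted step stayed within the allowance. Before anything is added, this step's two barriers stand 4.7 kcal/mol apart; the sum with the median, 7.9 kcal/mol, is 0.5 kcal/mol off, within the allowance. This step belongs to the 392 steps counted.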